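Which bonds have to be made and broken in `C[Si](C)(C)C[c:9]1[n:2][n:6][n:3](C)[n:4]1>>C[Si](C)(C)C[C:9]#[N+:4][N-:3]C.[N:6]#[N:2]`, and what does the class of this step show for a further step of that class?

As drawn, from left to right, this step is a loss of dinitrogen from a 2-substituted tetrazole to a nitrile imine.

C9-N2 and N3-N6 break, and no bond joins a new pair of atoms. The reactant `C[n:3]1[n:6][n:2][c:9](C[Si](C)(C)C)[n:4]1` is a five-membered ring of one carbon and four nitrogen atoms. Its ring atoms run in the order C9, N2, N6, N3, N4, and N4 is bonded back to C9. N3 carries a methyl group. C9 carries a trimethylsilylmethyl group: a methylene carbon bonded to a silicon atom that bears three methyl groups. On the product side, `C[N-:3][N+:4]#[C:9]C[Si](C)(C)C` is the nitrile imine, an open chain in which C9 is triply bonded to N4 and N4 is bonded to N3. N4 bears a formal positive charge and N3 a formal negative charge. The other product, `[N:6]#[N:2]`, is dinitrogen, with N6 and N2 triply bonded to each other.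

Only the level of the energy changes: the geometries are those of B3LYP-D3(BJ)/def2-SVP; electronic energies in the gas phase are used throughout; by reaction energy is meant the difference between the separate, relaxed molecules of the two sides.

This step's reaction energy reads 27.1 kcal/mol at B3LYP-D3(BJ)/def2-SVP and 20.1 kcal/mol at B3LYP-D3(BJ)/def2-TZVP: a shift of -7.0 kcal/mol.

Among the 274 steps counted for this class, the shift has a median of -7.1 kcal/mol, eight of ten from -7.6 kcal/mol to -6.4 kcal/mol; among those counted, this step lies inside that span.

Given a further step of the class, take 7.1 kcal/mol off the value at B3LYP-D3(BJ)/def2-SVP, and the result estimates its reaction energy at B3LYP-D3(BJ)/def2-TZVP; the margin is 0.7 kcal/mol (how far the span above reaches from its median); that margin is on the change of level alone.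

Worked on this step, 27.1 kcal/mol less 7.1 kcal/mol makes 20.0 kcal/mol; at B3LYP-D3(BJ)/def2-TZVP the calculation gives 20.1 kcal/mol, a gap of 0.1 kcal/mol, inside the margin.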